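`O=[S:4]1(=O)[CH2:9][CH:8]=[CH:1][C@H:6]1c1ccccn1`

Two bonds have to break in this step, C9-S4 and C6-S4, and both of them run to the sulfur atom S4. The rest is a shuffle within the carbon chain: C9-C8 rises to a double bond, C1-C6 rises to a double bond, and C8-C1 drops to a single bond. Drawn out, the five-membered ring of `O=[S:4]1(=O)[CH2:9][CH:8]=[CH:1][C@H:6]1c1ccccn1` carries a pyridine ring on C6 and a plain methylene at C9. It comes apart into `O=S=O` and the open chain `[CH2:9]=[CH:8]/[CH:1]=[CH:6]/c1ccccn1`, with the pyridine ring still on C6.

As somebody who has to decide how to run a reaction, I want plain answers to a few questions. How high is the climb to lose the sulfur dioxide? Do the two products end up above or below the ring in energy? And how much do those answers change with the choice of level?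

The saddle point and the minima on both sides were optimised at B3LYP-D3(BJ)/def2-SVP, in the gas phase, and every other level here is a single point on those geometries. Barriers are counted from the reactant at its lowest located minimum; unless something else is named they are given in electronic energy, in the gas phase, at B3LYP-D3(BJ)/def2-SVP. The loss of sulfur dioxide has to pass a 15.4 kcal/mol barrier in electronic energy above the reactant at its lowest located minimum at B3LYP-D3(BJ)/def2-SVP in the gas phase. For the whole step, the calculation has a reaction energy in electronic energy between the separate, relaxed molecules of the two sides at B3LYP-D3(BJ)/def2-SVP in the gas phase that comes to 2.7 kcal/mol.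

Now the other levels, one at a time, beginning with B3LYP/def2-SVP, which leaves the dispersion term out. The ring opening there comes with a 13.8 kcal/mol barrier in electronic energy above the reactant at its lowest located minimum at B3LYP/def2-SVP//B3LYP-D3(BJ)/def2-SVP in the gas phase. The two sides of the reaction stand apart by a reaction energy in electronic energy between the separate, relaxed molecules of the two sides at B3LYP/def2-SVP//B3LYP-D3(BJ)/def2-SVP in the gas phase that comes to -6.6 kcal/mol. At B3LYP-D3(BJ)/def2-SVP, in electronic energy, the D3(BJ) dispersion term raises the barrier, counted from the reactant at its lowest located minimum, by 1.6 kcal/mol.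

Next is another functional on the same basis set, PBE0-D3(BJ)/def2-SVP. The same saddle point carries a 22.4 kcal/mol barrier in electronic energy above the reactant at its lowest located minimum at PBE0-D3(BJ)/def2-SVP//B3LYP-D3(BJ)/def2-SVP in the gas phase, and the step as a whole has a reaction energy in electronic energy between the separate, relaxed molecules of the two sides at PBE0-D3(BJ)/def2-SVP//B3LYP-D3(BJ)/def2-SVP in the gas phase that comes to 13.8 kcal/mol. In electronic energy in the gas phase, the change from B3LYP-D3(BJ)/def2-SVP to PBE0-D3(BJ)/def2-SVP//B3LYP-D3(BJ)/def2-SVP raises the barrier, counted from the reactant at its lowest located minimum, by 7.0 kcal/mol.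

Two levels remain, and each brings a new basis set along with a new functional. With M06-2X/6-311+G(d,p), the loss of sulfur dioxide has a 23.4 kcal/mol barrier in electronic energy above the reactant at its lowest located minimum at M06-2X/6-311+G(d,p)//B3LYP-D3(BJ)/def2-SVP in the gas phase. The overall step is then a reaction energy in electronic energy between the separate, relaxed molecules of the two sides at M06-2X/6-311+G(d,p)//B3LYP-D3(BJ)/def2-SVP in the gas phase that comes to 8.9 kcal/mol. In electronic energy in the gas phase, the change from B3LYP-D3(BJ)/def2-SVP to M06-2X/6-311+G(d,p)//B3LYP-D3(BJ)/def2-SVP raises the barrier, counted from the reactant at its lowest located minimum, by 8.0 kcal/mol.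

One level is left. The ring opening on these geometries has a 27.8 kcal/mol barrier in electronic energy above the reactant at its lowest located minimum at ωB97X-D/def2-TZVP//B3LYP-D3(BJ)/def2-SVP in the gas phase, and the step as a whole has a reaction energy in electronic energy between the separate, relaxed molecules of the two sides at ωB97X-D/def2-TZVP//B3LYP-D3(BJ)/def2-SVP in the gas phase that comes to 11.2 kcal/mol. In electronic energy in the gas phase, the change from B3LYP-D3(BJ)/def2-SVP to ωB97X-D/def2-TZVP//B3LYP-D3(BJ)/def2-SVP raises the barrier, counted from the reactant at its lowest located minimum, by 12.4 kcal/mol.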